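A: Take `COc1cccc[c:5]1[O:8][C:9](SC)=[S:3]>>COc1cccc[c:5]1[S:3][C:9](SC)=[O:8]`. C5-S3 has to form and C5-O8 has to break.

B: Is that all the drawing changes?

A: In the same step, O8-C9 rises to a double bond and C9-S3 drops to a single bond. As drawn, from left to right, this step is a 1,3 shift of an aryl group from oxygen to sulfur in O-aryl thiono compounds.

B: What stands on the reacting atoms?

A: C5 is a ring carbon, and the methoxy group stands on its neighbour in the ring. C9 carries the methylthio group as well as O8 and S3. O8 links C5 to C9, while S3 is bonded to C9 alone, so S3 has to reach C5 across that chain of atoms.

B: Then three things are open. Does the path pass through an intermediate, how long are the two bonds at the saddle point, and where does that point lie between the two ends?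

A: The path has a single stage. The calculation locates a saddle point with a single imaginary frequency of 577i cm-1. Its optimised structure has 2.31 Å for C5-S3 and 1.87 Å for C5-O8 at the transition state.

B: And at the two ends of the path?

A: The starting structure has C5-O8 measuring 1.39 Å at the reactant end of the path, and the final one has C5-S3 measuring 1.78 Å at the product end of the path.

B: By bond order is meant the Wiberg bond order in the IAO basis, by charge the IAO charge, at B3LYP-D3(BJ)/def2-SVP. How far has each bond come on that measure?

A: The computed values are C5-S3 with a bond order of 0.52 at the transition state and C5-O8 with a bond order of 0.42. C5-S3 has covered 51% of the way to its product bond order, and C5-O8 has covered 56% of the way to its product bond order. The two forming and breaking bonds have made 53% of their change in bond order on average, and the saddle point is central.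

B: What of O8-C9 and C9-S3 at that point?

A: The same structure has O8-C9 with a bond order of 1.43 at the transition state and C9-S3 with a bond order of 1.33.

B: How is the motion along the imaginary mode shared out?

A: Of the stretching of the two forming and breaking bonds in the imaginary mode, C5-S3 makes up 26%. Of the stretching of the two forming and breaking bonds in the imaginary mode, C5-O8 makes up 74%.

B: Which atom gives up electrons on the way to the saddle point, S3 or O8?

A: S3 carries -0.16 e on S3 at the reactant end of the path, and then -0.03 e on S3 at the transition state. O8 carries -0.29 e on O8 at the reactant end of the path, and then -0.37 e on O8 at the transition state.

B: How high is the climb, and where does the step end?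

A: Energies are given in electronic energy at ωB97M-V/def2-TZVP//B3LYP-D3(BJ)/def2-SVP in the gas phase and a barrier is counted from the reactant at its lowest located minimum, unless something else is named. The calculation gives a barrier that comes to 43.1 kcal/mol above the reactant at its lowest located minimum, in electronic energy at ωB97M-V/def2-TZVP//B3LYP-D3(BJ)/def2-SVP in the gas phase. The step ends in `COc1ccccc1SC(=O)SC`, with a -15.3 kcal/mol reaction energy between the reactant and the product, each at its lowest located minimum, in electronic energy at ωB97M-V/def2-TZVP//B3LYP-D3(BJ)/def2-SVP in the gas phase.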